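`[CH2:6]=[NH+:9][CH2-:2].CC(=O)N(C)[CH:8]=[CH2:7]`

Which bonds have to be made and broken between C2, C6, C7, C8 and N9 in the step `[CH2:6]=[NH+:9][CH2-:2].CC(=O)N(C)[CH:8]=[CH2:7]>>CC(=O)N(C)[C@@H:8]1[CH2:2][NH:9][CH2:6][CH2:7]1`, and what does each side hold?

The step drawn here, read from left to right, is a 1,3-dipolar cycloaddition of an azomethine ylide to an alkene.

C6-C7 forms and C2-C8 forms: these are the two new bonds of the product side. The double bonds are what is gone on that side: C6-N9 drops to a single bond, and C7-C8 drops to a single bond. No bond breaks outright.

The left side holds two molecules. The ylide, `[CH2:6]=[NH+:9][CH2-:2]`, is a chain of three heavy atoms: C6 is a methylene end double-bonded to N9, N9 bears one hydrogen and the formal positive charge, and C2 is the other methylene end, with the formal negative charge. The alkene, `[CH2:7]=[CH:8]N(C)C(C)=O`, has C7 as its unsubstituted methylene end. Its other carbon, C8, carries one hydrogen and an amide group, whose nitrogen bears a methyl group and an acetyl group.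

The right side is one molecule, `CC(=O)N(C)[C@H:8]1[CH2:7][CH2:6][NH:9][CH2:2]1`, with a saturated ring of five atoms running C2, N9, C6, C7, C8. The formal charges of the ylide are gone, and N9 is a neutral ring nitrogen with one hydrogen. C8 is a stereocentre, drawn in one configuration.

Geometries, harmonic frequencies and energies are all computed at B3LYP-D3(BJ)/def2-SVP in the gas phase; throughout this class two molecules become one; a reaction energy here is the product side's energy less the reactant side's, taken between the separate, relaxed molecules of the two sides. The correction of this step is +6.1 kcal/mol: its reaction energy is -62.1 kcal/mol in electronic energy and -56.0 kcal/mol with zero-point energy. Every vibration keeps some energy even at absolute zero, its zero-point energy; one molecule made from two has more vibrations than the two had together. For the 22,029 computed steps of whatever class in which two molecules become one, the largest with 28 non-hydrogen atoms, the corrections have their median at +4.5 kcal/mol; +3.4 kcal/mol to +5.6 kcal/mol holds four in five; a step of an unknown class can go by this: add 4.5 kcal/mol to its electronic reaction energy, give or take 1.1 kcal/mol. That margin comes from the classes counted, most of them cycloadditions, and holds less often outside them. For the 449 steps counted in this class alone the correction has a median of +5.2 kcal/mol and spans +4.6 kcal/mol to +6.3 kcal/mol in four cases of five; the step told here stands inside that range. For a further step of the class: add 5.2 kcal/mol to its electronic reaction energy to obtain the one with zero-point energy; margin 1.1 kcal/mol, that range's farthest reach from its median; it is the correction's spread that the margin measures: how accurate the reaction energy is at this level is another matter. Worked on this step, the rule by the count of molecules gives -57.6 kcal/mol; computed: -56.0 kcal/mol; 1.6 kcal/mol apart, outside the count's margin of 1.1 kcal/mol. By the class's median, -62.1 kcal/mol plus 5.2 kcal/mol, the estimate for this step is -56.9 kcal/mol: a gap of 0.9 kcal/mol to the computed -56.0 kcal/mol, inside the class's margin of 1.1 kcal/mol; on this step the class's rule is the closer of the two.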